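Let us read off the groups on the reacting atoms in `FC(F)(F)[C:7]#[N+:4][S-:1].FC(F)(F)Oc1cccc([CH:8]=[O:3])c1>>FC(F)(F)Oc1cccc([C@@H:8]2[S:1][N:4]=[C:7](C(F)(F)F)[O:3]2)c1`. On the left-hand partner, C7 carries a trifluoromethyl group and is triply bonded to N4. N4 bears the formal plus charge, and S1, at the end of the chain, bears the formal minus charge. On the other partner, C8 is the aldehyde carbon. It holds one hydrogen and a benzene ring, and that ring has a trifluoromethoxy group meta to C8. O3 is doubly bonded to C8.

Now we compare the two sides of the arrow. Two bonds form, C7-O3 and S1-C8, and they close a ring of S1, N4, C7, O3 and C8. O3-C8 drops to a single bond, and N4-C7 drops from a triple to a double bond. The trifluoromethyl group stays on C7, and the aryl ring stays on C8.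

The step drawn here, read from left to right, is a 1,3-dipolar cycloaddition of a nitrile sulfide to a carbonyl group.

The saddle point and the minima on both sides are optimised at B3LYP-D3(BJ)/def2-SVP, and every other level here is a single point on those geometries. So we have two questions for the board. How high is the barrier at each level? And how far does each single-point number lie from the number at the geometry's own level?

The level is B3LYP-D3(BJ)/def2-SVP in the gas phase and the energies are given in electronic energy, unless something else is named; a barrier is counted from the complex of the two partners.

For the step on the board, the calculation arrives at a 9.8 kcal/mol barrier in electronic energy above the complex of the two partners at B3LYP-D3(BJ)/def2-SVP in the gas phase. The next single point yields a 10.2 kcal/mol barrier in electronic energy above the complex of the two partners at B3LYP/6-31G(d)//B3LYP-D3(BJ)/def2-SVP in the gas phase. The remaining one yields a 12.3 kcal/mol barrier in electronic energy above the complex of the two partners at ωB97X-D/6-311+G(d,p)//B3LYP-D3(BJ)/def2-SVP in the gas phase.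

Now we take the two ends of the path, with the levels in the same order. The step as a whole has a reaction energy in electronic energy between the minima at the two ends of the path at B3LYP-D3(BJ)/def2-SVP in the gas phase that comes to -25.0 kcal/mol. Next on the board we write a reaction energy in electronic energy between the minima at the two ends of the path at B3LYP/6-31G(d)//B3LYP-D3(BJ)/def2-SVP in the gas phase that comes to -26.3 kcal/mol. The last entry in this column is a reaction energy in electronic energy between the minima at the two ends of the path at ωB97X-D/6-311+G(d,p)//B3LYP-D3(BJ)/def2-SVP in the gas phase that comes to -32.7 kcal/mol.

Back to the barrier, and to our second question.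

Going from B3LYP-D3(BJ)/def2-SVP to B3LYP/6-31G(d)//B3LYP-D3(BJ)/def2-SVP, in electronic energy in the gas phase, moves the barrier, counted from the complex of the two partners, by 0.4 kcal/mol, which counts as about the same.

For the remaining level, going from B3LYP-D3(BJ)/def2-SVP to ωB97X-D/6-311+G(d,p)//B3LYP-D3(BJ)/def2-SVP, in electronic energy in the gas phase, raises the barrier, counted from the complex of the two partners, by 2.5 kcal/mol.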